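How high is the barrier for `COC(=O)[C:2]1=[CH:7][C@@H:4]2[C@](C)(C(F)(F)F)C[C@H:8]1[O:9][C:1]2=O>>COC(=O)[C:2]1=[CH:8]C[C@@](C)(C(F)(F)F)[CH:4]=[CH:7]1.O=[C:1]=[O:9]`, and how far does that barrier depend on the kind of calculation?

Two bonds have to break, C4-C1 and C8-O9, in `COC(=O)C1=C[C@H]2C(=O)O[C@@H]1C[C@@]2(C)C(F)(F)F`; what has to be made are double bonds between atoms that are already joined there. The step drawn here, read from left to right, is a retro-Diels-Alder loss of carbon dioxide from the bicyclic adduct of a 2-pyrone and an alkene.

The reactant is a bicyclic molecule with C4 and C8 as its bridgeheads, each bearing one hydrogen. Three bridges of two atoms each join them. The first is C7 and C2, linked by a ring double bond: C7 bears one hydrogen and is bonded to C4, while C2 bears the methyl ester group and is bonded to C8. The second is a cyclic ester, in which C1 bears a carbonyl oxygen and is bonded to C4, and O9 is bonded to C8. The third is a quaternary carbon on C4, bearing a methyl group and a trifluoromethyl group, joined to a methylene group on C8.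

The C1 and O9 bridge leaves as carbon dioxide, `O=[C:1]=[O:9]`, in which O9-C1 rises to a double bond. In the six-membered carbon ring, C4-C7 rises to a double bond, C2-C8 rises to a double bond, and C7-C2 drops to a single bond. What is new in `COC(=O)[C:2]1=[CH:8]C[C@@](C)(C(F)(F)F)[CH:4]=[CH:7]1` is a conjugated diene within that ring, with C4 and C8 now alkene carbons.

Gas phase, electronic energies, barriers from the reactant at its lowest located minimum; the geometries come from B3LYP-D3(BJ)/def2-SVP. Between B3LYP/def2-SVP and B3LYP-D3(BJ)/def2-SVP this step's barrier moves by -0.4 kcal/mol: from 31.9 kcal/mol to 31.5 kcal/mol. Its class, 244 steps computed alike, has a median of -0.3 kcal/mol for that change, with eight of ten from -0.7 kcal/mol to +0.2 kcal/mol: this step lies inside that span. In the median the class hardly moves, by -0.3 kcal/mol: what matters is the allowance; the barrier at B3LYP-D3(BJ)/def2-SVP of a next step computed alike is estimated by its barrier at B3LYP/def2-SVP with the class's median added, give or take 0.5 kcal/mol: it held in eight of ten or more of these steps. Left as it stands, this step's 31.9 kcal/mol at B3LYP/def2-SVP lies 0.4 kcal/mol from its barrier at B3LYP-D3(BJ)/def2-SVP; the sum with the median, 31.6 kcal/mol, is 0.1 kcal/mol off, within the allowance. The 244 steps counted include this step.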